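`COC(=O)O[C:8]1=[CH:3][C@H:6](c2ccccc2)[S:9](=O)(=O)[CH2:7]1>>COC(=O)O[C:8](/[CH:3]=[CH:6]/c1ccccc1)=[CH2:7].O=[S:9]=O`

`CC(=O)[C:8]1=[CH:3][C@H:6](c2ccccc2)[S:9](=O)(=O)[CH2:7]1>>CC(=O)[C:8](/[CH:3]=[CH:6]/c1ccccc1)=[CH2:7].O=[S:9]=O`

One class holds both reactions shown: taken from left to right as drawn, either one is a cheletropic loss of sulfur dioxide from a 3-sulfolene to a diene.

The single change between the two structures is the group on C8: an oxygen atom links the methoxycarbonyloxy group of the methoxycarbonyloxy member to that carbon, and a carbonyl carbon links the acetyl group of the acetyl member to it. The left-hand side of each member is one molecule, a five-membered ring of four carbon atoms and one sulfur atom. Going round the ring, C8 is joined to C3 by a double bond, C3 to C6, C6 to S9, S9 to C7 and C7 back to C8; S9 carries two oxygen atoms and C6 a phenyl group. The right-hand side of each member is two molecules: sulfur dioxide, made up of S9 and its two oxygen atoms, and an open chain of C7, C8, C3 and C6. Between the two sides, C6-S9 and C7-S9 break and the ring is gone. C3-C8 drops to a single bond. C6-C3 rises to a double bond, and C8-C7 rises to a double bond. The changed group stands directly on one of the atoms whose bonds change, C8, on each side. On the left-hand side that carbon is a ring atom, bonded to C3 and C7 and separated from S9 by C7. On the right-hand side it is an inner carbon of the chain, flanked by the methylene end C7 and by C3, with C6 at the other end bearing the phenyl group.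

Lower means further towards the negative; at 1.0 kcal/mol or less apart, two reaction energies are too close to call; for both members the reaction energy is taken between the separate, relaxed molecules of the two sides, right-hand side less left-hand side; the structures of reactants and products were optimised once, in the gas phase, and both media use them; only the medium changes; the reaction energies stay electronic and at B3LYP-D3(BJ)/def2-SVP. In the gas phase, 3.5 kcal/mol is computed as the reaction energy of the methoxycarbonyloxy member, 6.7 kcal/mol as that of the acetyl member, so that the methoxycarbonyloxy member lies 3.2 kcal/mol lower. In a conductor-like polarizable continuum model of acetonitrile the methoxycarbonyloxy member shows a reaction energy of 6.1 kcal/mol, the acetyl member one of 10.1 kcal/mol; the difference comes to 4.0 kcal/mol, and the lower value belongs to the methoxycarbonyloxy member. The difference, the acetyl member's reaction energy less the methoxycarbonyloxy member's, is itself a reaction energy: that of a formal exchange, the acetyl member's reaction run forwards and the methoxycarbonyloxy member's run backwards. Putting the conductor-like model of acetonitrile in place of the gas phase shifts the methoxycarbonyloxy member's reaction energy by +2.6 kcal/mol and the acetyl member's by +3.4 kcal/mol; the difference reads +3.2 kcal/mol in the gas phase and +4.0 kcal/mol in the conductor-like model of acetonitrile and so changes by 0.8 kcal/mol. Within the class (365 counted pairs from 285 reactions), the median sizes are 3.2 kcal/mol for the shift of a reaction energy and 0.5 kcal/mol for the change of a difference; in eight pairs out of ten the change stays at 0.9 kcal/mol or less; ranking is possible in the gas phase for 269 pairs: in the conductor-like model of acetonitrile the ranking comes out the same in 258, opposite in none, too close to call in 11; this pair was itself counted. For a pair of the class that was not counted, the difference in the gas phase is kept as the estimate in the conductor-like model of acetonitrile, with 0.9 kcal/mol either way covering eight cases out of ten; the ranking is kept in 258 of 269 ranked pairs; for a single reaction energy the median shift is 3.2 kcal/mol, two times the difference's 0.5 kcal/mol or more; agreement between the two settings is counted; the accuracy of the continuum model is a separate matter. In this pair the difference changes by 0.8 kcal/mol, within the rule's 0.9 kcal/mol; the ranking is the same both times: the methoxycarbonyloxy member lies lower in the gas phase and in the conductor-like model of acetonitrile.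

How often such an estimate holds was counted on some computed cases of the class; for further cases it may hold less often.

On the same geometries the more reliable ωB97M-V/def2-TZVP gives gas-phase reaction energies of +14.0 kcal/mol for the methoxycarbonyloxy member and +16.3 kcal/mol for the acetyl member.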